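`O=[N+]([O-])c1cccc([C@@H:9]2[CH:8]=[CH:3][CH2:7][S:1]2(=O)=O)c1>>O=[N+]([O-])c1cccc(/[CH:9]=[CH:8]/[CH:3]=[CH2:7])c1.O=[S:1]=O`

`CC(C)(C)[C@@H:9]1[CH:8]=[CH:3][CH2:7][S:1]1(=O)=O>>CC(C)(C)/[CH:9]=[CH:8]/[CH:3]=[CH2:7].O=[S:1]=O`

The two reactions drawn here belong to one class: read from left to right, each is a cheletropic loss of sulfur dioxide from a 3-sulfolene to a diene.

The single change between the two structures is the group on C9, an atom that loses a bond in the reaction. The 3-nitrophenyl member carries a benzene ring there, attached directly to C9 and bearing a nitro group at the position meta to that attachment. The tert-butyl member carries a quaternary carbon with three methyl groups. The rest of the two reactants is drawn alike. Each is a five-membered ring of S1, C9, C8, C3 and C7, in which S1 carries two oxygen atoms, C8 and C3 share the ring's double bond, C7 is a methylene carbon, and C9 is a stereocentre with one hydrogen. In both reactions two bonds break, C9-S1 and C7-S1, and no bond forms between atoms that were unbonded. S1 leaves with its two oxygen atoms as sulfur dioxide. The four carbons stay linked as a chain: C9-C8 rises to a double bond, C3-C7 rises to a double bond, and C8-C3 drops to a single bond. The organic product of each member is an open-chain diene, drawn trans about C9-C8, with the varied group at the C9 end and a methylene carbon, C7, at the other.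

A gap is called only where it is larger than 1.0 kcal/mol; the numbers compared are electronic energies in the gas phase; either member's barrier starts from the reactant at its lowest located minimum; one set of geometries, from B3LYP-D3(BJ)/def2-SVP, serves both levels.

At M06-2X/def2-TZVP one finds a barrier of 27.3 kcal/mol for the 3-nitrophenyl member and of 28.9 kcal/mol for the tert-butyl member; the gap is 1.6 kcal/mol, and the lower barrier is the 3-nitrophenyl member's.

At ωB97M-V/def2-TZVP the barrier is 30.0 kcal/mol for the 3-nitrophenyl member and 31.0 kcal/mol for the tert-butyl member, a gap of 1.0 kcal/mol: too close to call.

With the change of level the 3-nitrophenyl member's barrier moves by +2.7 kcal/mol and the tert-butyl member's by +2.1 kcal/mol; the tert-butyl member's barrier less the 3-nitrophenyl member's makes a gap of +1.6 kcal/mol before the change and of +1.0 kcal/mol after, a move of 0.6 kcal/mol.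

Over 397 counted pairs, made of 293 reactions of this class, the same change of level moves a barrier by 2.1 kcal/mol in the median and a pair's gap by 0.2 kcal/mol, sizes without sign; eight of ten gaps move by 0.4 kcal/mol or less; where the gap is called at M06-2X/def2-TZVP, in 240 pairs, the order holds at ωB97M-V/def2-TZVP in 227, turns in none and is too close to call in 13; the count takes in this pair too.

Turning to a further pair of the class, carry the gap over from M06-2X/def2-TZVP to ωB97M-V/def2-TZVP unchanged and allow 0.4 kcal/mol, which covers eight cases of ten; against a gap's 0.2 kcal/mol, a barrier's own median move is 2.1 kcal/mol: twice as much or more; these numbers are on the change of level alone, not on how true either level is.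

Worked on this pair: a move of 0.6 kcal/mol, beyond the allowance of 0.4 kcal/mol; the 3-nitrophenyl member has the lower barrier at M06-2X/def2-TZVP; at ωB97M-V/def2-TZVP the two are too close to call.

How often such an estimate holds was counted on some computed cases of the class; for further cases it may hold less often.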